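Let us put the two partners on the board and read what is drawn. One is the aryl azide `Clc1ccccc1[N:5]=[N+:9]=[N-:3]`. N5 carries the benzene ring, and that ring has a chlorine on the carbon next to the one bearing N5. N9 is the middle nitrogen with the formal positive charge, and N3 is the terminal nitrogen with the formal negative charge. The other partner is the cyclopropene `C[C:8]1=[CH:2]C1`. Its double bond runs between C8 and C2, where C8 bears a methyl group and C2 bears a hydrogen, and a methylene carbon closes the three-membered ring.

Now the product, `C[C@:8]12C[C@H:2]1[N:3]=[N:9][N:5]2c1ccccc1Cl`. N5 is joined to C8, the carbon with the methyl group, and N3 is joined to C2. So two bonds form, N5-C8 and N3-C2, and a new five-membered ring sits fused onto the cyclopropane. In the drawing C8-C2 drops to a single bond, and so does N5-N9. The whole change reads `Clc1ccccc1[N:5]=[N+:9]=[N-:3].C[C:8]1=[CH:2]C1>>C[C@:8]12C[C@H:2]1[N:3]=[N:9][N:5]2c1ccccc1Cl`. At the transition state the reacting atoms N5, N9, N3, C2 and C8 make up a ring of five atoms.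

What is open? We write the questions down and leave them as questions. Does the path run through an intermediate, or straight through? Where on that path does the transition state lie? How long are the two new bonds there, and how high does the energy stand? And where does each new bond reach the midpoint of its change?

Before any number goes on the board we fix our conventions. For the energies, barriers are counted from the complex of the two partners; unless something else is named they are given in electronic energy, in the gas phase, at B3LYP-D3(BJ)/def2-SVP. For the bonding, the bond orders are of Wiberg's kind, in the IAO basis.

On the course of the path, the path runs in one stage. For the place of the saddle point, the transition state lies at 30% of the stretch of the path in which the bonds change, and judged by how far the bond changes have come, the transition state is early.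

So we walk to that place and look at the two gaps between nitrogen and carbon, one at the methyl-bearing carbon and one at the carbon with the hydrogen. 30% into the stretch of the path in which the bonds change, the electronic energy at B3LYP-D3(BJ)/def2-SVP in the gas phase stands at 15.5 kcal/mol above the complex of the two partners; N5-C8 is 2.28 Å long (bond order 0.22), N3-C2 is 2.21 Å long (0.29).

That energy is the top of the climb. The calculation gives a barrier in electronic energy above the complex of the two partners at B3LYP-D3(BJ)/def2-SVP in the gas phase that comes to 15.5 kcal/mol. A single-point energy on the same geometries yields a barrier in electronic energy above the complex of the two partners at ωB97M-V/def2-TZVP//B3LYP-D3(BJ)/def2-SVP in the gas phase that comes to 18.7 kcal/mol.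

Next comes the question of the midpoints, taken bond by bond. For the bond at the methyl-bearing carbon, N5-C8 reaches half of its change at 55% of the stretch of the path in which the bonds change. For the bond at the other alkene carbon, N3-C2 reaches half of its change at 48% of that stretch.

What remains is the product end of the stretch. There we look at the same two distances again, at their bond orders, and at where the energy now stands with respect to the complex. 97% into the stretch of the path in which the bonds change, the electronic energy at B3LYP-D3(BJ)/def2-SVP in the gas phase stands at 32.6 kcal/mol below the complex of the two partners; N5-C8 is 1.59 Å long (bond order 0.90), N3-C2 is 1.48 Å long (1.01).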